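Question: how high is the barrier, how long are the two forming bonds at the saddle point, and where on the path does that saddle point lie, when a nitrile oxide adds to a terminal alkyne?

The forecaster could see the drawn structures, the list of bonds that change, and the method to be used. It could see no energy, no length and no bond order from the calculation. The reaction on view is `CC(=O)[C:8]#[N+:6][O-:9].CC(C)[C:3]#[CH:5]>>CC(=O)[c:8]1[n:6][o:9][c:3](C(C)C)[cH:5]1`. As to names, partner A is `CC(=O)[C:8]#[N+:6][O-:9]`, which bears N6, C8 and O9, and partner B is `[CH:5]#[C:3]C(C)C`, which bears C3 and C5. In partner A an acetyl group sits on C8, and the chain runs from C8 through N6 to O9, with a formal positive charge on N6 and a formal negative charge on O9. In partner B an isopropyl group sits on C3, and C5 carries only a hydrogen. The bond C8-C5 forms and the bond O9-C3 forms, so a five-membered ring closes, drawn as `CC(=O)c1cc(C(C)C)on1`.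

The forecaster reasoned that the acetyl group would pull electron density away from the dipole and make C8 its electrophilic end. It reasoned that the isopropyl group would push electron density toward C5, so that the filled orbital of the alkyne should weigh most on that carbon. From this pairing the forecaster inferred that the two new bonds should not develop evenly. The carbon-carbon contact was expected to be the tighter of the two at the saddle point, and the carbon-oxygen contact was expected to be clearly longer. On the position of the saddle point, the forecaster argued that closing this ring should release a great deal of energy, and it expected alkyne and dipole to be bent only slightly there. It concluded that the saddle point should lie on the reactant side. For the barrier, the forecaster thought that the orbitals of the two partners should suit each other. It assumed that the isopropyl group would not stand in the way of the incoming oxygen end, and that the acetyl group would close the orbital gap. A barrier of middling height was what it expected.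

Now the calculation, beginning with the geometry. The optimised saddle point has a ring of five reacting atoms and a single imaginary frequency of 375i cm-1. Its carbon-carbon contact is C8-C5 at 2.14 Å at the transition state. The forecast of 2.15 Å for C8-C5 was 0.01 Å too long, which counts as a hit. The carbon-oxygen contact appears as O9-C3 at 2.78 Å. For this second distance, the forecast of 2.45 Å for O9-C3 was 0.33 Å too short.

The next question is how far the bonding has come at that point. One convention is needed: charges are IAO charges and bond orders are Wiberg bond orders in the IAO basis, at B3LYP-D3(BJ)/def2-SVP. In these terms C8-C5 has made 21% of its change in bond order at the transition state, and O9-C3 has made 10% of its change in bond order. On average the two forming bonds stand at 16% of their change in bond order. Concerning the place of the saddle point on the path, the blind forecast that the transition state would be early holds: the transition state is early.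

Energies come last, and they also need a convention: the level is ωB97M-V/def2-TZVP//B3LYP-D3(BJ)/def2-SVP in the gas phase and the energies are given in free energy (harmonic, 1 M), unless something else is named; a barrier is counted from the complex of the two partners. Between its two ends the path shows a reaction energy of -77.8 kcal/mol in free energy (harmonic, 1 M) between the minima at the two ends of the path at ωB97M-V/def2-TZVP//B3LYP-D3(BJ)/def2-SVP in the gas phase. The climb to the saddle point is a barrier in free energy (harmonic, 1 M) above the complex of the two partners at ωB97M-V/def2-TZVP//B3LYP-D3(BJ)/def2-SVP in the gas phase that comes to 16.1 kcal/mol. On that height, the blind forecast of 14.0 kcal/mol for the barrier in free energy (harmonic, 1 M) above the complex of the two partners at ωB97M-V/def2-TZVP//B3LYP-D3(BJ)/def2-SVP in the gas phase was 2.1 kcal/mol too low.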